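Start with what sits on the reacting atoms in `N[C:1](=[CH2:4])[NH:5][NH:3][CH3:7]`. C7 is a methyl group, and it hangs on N3, the outer nitrogen of a hydrazine unit. N3 is joined to N5, and N5 is joined to C1. C1 also carries an amino group and a double bond to the methylene carbon C4. In the product `N/[C:1]([CH2:4][CH3:7])=[NH+:5]/[NH-:3]` the methyl group has moved: C7-N3 breaks and C7-C4 forms, so the methylene end becomes an ethyl chain. As drawn, C1-C4 drops to a single bond and N5-C1 rises to a double bond. N5 then bears a formal positive charge and N3, stripped of its methyl group, a formal negative one.

What would one make of this from the drawings alone? The forecaster reasoned that the product, with its two opposite charges and nothing around to steady them (a mistake, since the amino group on C1 helps to steady the positive charge), should lie well above the starting material. It reasoned that a transition state on the way to such a product should look like the product, meaning a late one. The forecaster pictured the methyl carbon passing through a flattened arrangement with two partial bonds, and it thought that a saturated carbon should find such a shift costly. A cramped cyclic arrangement of the atoms involved was expected to add to the price, so the forecaster expected a very high barrier. The forecaster argued that the old bond to nitrogen would have to stretch before the methylene carbon could come within bonding reach, so that breaking would run ahead of making. It also expected one continuous passage, with no resting place on the way.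

Now to the computed path, with two conventions set down beforehand. On the energies: unless something else is named, an energy here is an electronic energy at B3LYP-D3(BJ)/def2-SVP in the gas phase, and a barrier is counted from the minimum at the reactant end of the path. On the bonding measures: the charges are IAO charges and the bond orders are of Wiberg's kind, in the IAO basis.

The thing to watch on the way up is the methyl carbon and its two partners, N3 on one side and C4 on the other. 24% into the stretch of the path in which the bonds change, the electronic energy at B3LYP-D3(BJ)/def2-SVP in the gas phase stands at 52.5 kcal/mol above the minimum at the reactant end of the path; C7-C4 is 2.52 Å long (bond order 0.12), C7-N3 is 1.98 Å long (0.81).

How high is the top? The calculation gives a 67.9 kcal/mol barrier in electronic energy above the minimum at the reactant end of the path at B3LYP-D3(BJ)/def2-SVP in the gas phase. A single-point check on the same geometries yields a 73.0 kcal/mol barrier in electronic energy above the minimum at the reactant end of the path at ωB97M-V/def2-TZVP//B3LYP-D3(BJ)/def2-SVP in the gas phase. Set against that, the blind forecast of 50.0 kcal/mol for the barrier in electronic energy above the minimum at the reactant end of the path at B3LYP-D3(BJ)/def2-SVP in the gas phase came out 17.9 kcal/mol too low.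

Where on the path does that summit sit? The transition state lies at 53% of the stretch of the path in which the bonds change. As to its character, the blind forecast that the transition state would be late does not hold: judged by how far the bond changes have come, the transition state is central.

Next comes the question of how the two bonds to C7 share the work. C7-N3 reaches half of its change at 50% of the stretch of the path in which the bonds change, and C7-C4 reaches half of its change at 57% of that stretch. Regarding the sequence: the blind forecast that C7-N3 would change before C7-C4 along the path has the numbers leaning in its favour: they put C7-N3 ahead, though not by enough on every measure for a firm call.

Beyond the summit the same two distances are worth one more look, near the product end of the stretch, where the methyl group should be checked against its new neighbour C4. 98% into the stretch of the path in which the bonds change, the electronic energy at B3LYP-D3(BJ)/def2-SVP in the gas phase stands at 38.0 kcal/mol above the minimum at the reactant end of the path; C7-C4 is 1.78 Å long (bond order 0.94), C7-N3 is 2.54 Å long (0.07).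

That leaves the profile as a whole, from one end to the other. The blind forecast that the path would run in one stage holds: the path runs in one stage.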